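What can be read off the drawings before any number is asked for? In the hydroxy member, `[H]/N=[C:9](/O)[C:7](=[C:8](N)N)[NH2:3]`, C7 bears the amino nitrogen N3, is doubly bonded to C8, and is singly bonded to the imine carbon C9. C8 carries two amino groups. In the methyl member, `[H]/N=[C:9](/C)[C:7](=[C:8](N)N)[NH2:3]`, every one of these atoms is placed the same way. The one change sits on C9 itself: a hydroxy group in one case, a methyl group in the other.

What has to happen? The whole step of the hydroxy member is `[H]/N=[C:9](/O)[C:7](=[C:8](N)N)[NH2:3]>>[H]/N=[C:9](/O)[C:8](N)(N)[C-:7]=[NH2+:3]`. C9-C8 forms and C9-C7 breaks, with the three carbons making a ring of three atoms at the transition state. The varied group therefore stands on the atom that migrates.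

What would one say from the structures alone? The forecaster pictured C8 adding to the imine carbon C9 through a bridged arrangement. It reasoned that the barrier would depend on how readily C9 takes up that attack. The forecaster thought that an oxygen lone pair feeding into the imine would leave C9 a poorer target, while a methyl group was expected to donate only weakly. The forecaster concluded that the methyl member should have the lower barrier, by a moderate margin.

Which convention do the energies follow? Here what follows is electronic energy at ωB97M-V/def2-TZVP on geometries from B3LYP-D3(BJ)/def2-SVP in the gas phase wherever nothing else is named, with each barrier counted from the minimum at the reactant end of the path. On the order of the two barriers: the blind forecast that the methyl member would have the lower barrier holds: the barrier in electronic energy above the minimum at the reactant end of the path at ωB97M-V/def2-TZVP//B3LYP-D3(BJ)/def2-SVP in the gas phase for the hydroxy member, 68.4 kcal/mol, is higher than that for the methyl member, 61.1 kcal/mol. For the difference, the calculation gives that the barrier in electronic energy above the minimum at the reactant end of the path at ωB97M-V/def2-TZVP//B3LYP-D3(BJ)/def2-SVP in the gas phase of the hydroxy member lies 7.3 kcal/mol above that of the methyl member. On the size of that gap: the blind forecast of 4.0 kcal/mol for the gap by which the methyl member would lie below the other, both barriers taken in electronic energy above the minimum at the reactant end of the path at ωB97M-V/def2-TZVP//B3LYP-D3(BJ)/def2-SVP in the gas phase, came out 3.3 kcal/mol too small.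

How do the two transition states look? The bond to ask about next is the new one to C9. The calculation gives that C8-C9 at the transition state of the methyl member, 1.86 Å, and C9-C8 at the transition state of the hydroxy member, 1.84 Å, are about the same. For the bond that C9 gives up, C7-C9 at the transition state of the methyl member, 1.94 Å, and C9-C7 at the transition state of the hydroxy member, 1.91 Å, are about the same. Within the hydroxy member, C9-C7 at the transition state of the hydroxy member, 1.91 Å, is longer than C9-C8, 1.84 Å. Within the methyl member, C7-C9 at the transition state of the methyl member, 1.94 Å, is longer than C8-C9, 1.86 Å. As to the place of the saddle point along the path, the transition state is central in both members.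

Where does the charge sit? For what comes next, the bond orders are of Wiberg's kind, in the IAO basis and the charges are IAO charges, at B3LYP-D3(BJ)/def2-SVP. On the migrating carbon, the charge on C9 at the transition state of the methyl member, 0.16 e, is more negative than that at the transition state of the hydroxy member, 0.31 e. On the carbon it leaves, the charge on C7 at the transition state of the methyl member, -0.21 e, and that at the transition state of the hydroxy member, -0.19 e, are about the same. On the carbon it joins, the charge on C8 at the transition state of the methyl member, 0.23 e, and that at the transition state of the hydroxy member, 0.24 e, are about the same.

Where does the step end? The calculation gives that the reaction energy in electronic energy between the minima at the two ends of the path at ωB97M-V/def2-TZVP//B3LYP-D3(BJ)/def2-SVP in the gas phase for the methyl member, 37.6 kcal/mol, is lower than that for the hydroxy member, 43.7 kcal/mol.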